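In `Fc1cccc([N+:6](=[CH2:4])[CH-:9]/[CH:2]=[CH:1]\[CH3:3])c1>>Fc1cccc([N:6]([CH3:4])/[CH:9]=[CH:2]\[CH:1]=[CH2:3])c1`, the bond to be made is H3-C4 and the bond to be broken is H3-C3. As drawn, from left to right, this step is a [1,6] shift of hydrogen from a methyl group, cis to the dipole on the far carbon of the vinyl group, to the methylene end of a vinyl azomethine ylide, giving an N-methyl-1-aminodiene. The reactant is a neutral molecule with two formal charges on neighbouring atoms: plus on N6 and minus on C9. N6 also bears a phenyl ring with fluorine meta to the nitrogen. C4 is a methylene carbon with two hydrogens, joined to N6 by a double bond. C9 carries one hydrogen. C3 is a methyl carbon with three hydrogens, H3 among them, and C1-C2 is a double bond with C3 and C9 cis to each other. The chain from C3 through C1, C2, C9 and N6 to C4 counts six atoms, with the two carbons that exchange H3 at its ends. The product, `[CH2:3]=[CH:1]/[CH:2]=[CH:9]\[N:6]([CH3:4])c1cccc(F)c1`, carries no formal charge, and N6 is an uncharged amine nitrogen. With H3 attached, C4 is a methyl carbon, and C3, without H3, is the methylene end of a diene. N6-C4 drops to a single bond, and C1-C2 drops to a single bond. C2-C9 rises to a double bond, drawn with N6 and C1 cis to each other, and C3-C1 rises to a double bond. For both reaction energies the reactant side's energy is taken off the product side's: a difference between the reactant and the product, each at its lowest located minimum; energies, geometries and harmonic frequencies alike come from B3LYP-D3(BJ)/def2-SVP, gas phase; throughout this class one molecule becomes another; each species counts as an ideal gas at 1 atm, 298.15 K; what is called the entropy term is minus the temperature times the change of entropy: plus where entropy is lost, minus where it is gained. The correction of this step is +1.6 kcal/mol: its reaction energy is -26.4 kcal/mol in electronic energy and -24.8 kcal/mol in free energy. The entropy term alone comes to +0.4 kcal/mol: as many molecules leave as entered, and what changes is mostly vibration; the remaining +1.2 kcal/mol of the correction comes from zero-point energy and thermal enthalpy. Leaving the class aside and counting all 17,607 computed steps in which one molecule becomes another, none larger than 26 non-hydrogen atoms, the median correction is +0.1 kcal/mol, four in five from -1.6 kcal/mol to +3.1 kcal/mol; a step of an unknown class can go by the rule by the count of molecules: its electronic reaction energy alone, with a margin of 3.0 kcal/mol. In this class by itself 127 steps are counted: a median correction of +1.4 kcal/mol, with four in five from +0.3 kcal/mol to +2.5 kcal/mol; this step's own correction lies inside that range. With the class known, add 1.4 kcal/mol to a further step's electronic reaction energy to get the one in free energy, with a margin of 1.1 kcal/mol, and at least four in five of the counted corrections lie that near the median; such a margin covers the correction alone and says nothing of how accurate either reaction energy is; this class's margin exceeds half of its median correction (1.1 kcal/mol against 1.4 kcal/mol): four in five counted steps are corrected the same way, by anything from +0.3 kcal/mol to +2.5 kcal/mol, so the class's rule gives the sign rather than the amount. Here the rule by the count of molecules leaves -26.4 kcal/mol as it stands, and the calculation gives -24.8 kcal/mol: a gap of 1.6 kcal/mol, inside that rule's margin of 3.0 kcal/mol. By the class's rule the estimate is -26.4 kcal/mol plus 1.4 kcal/mol, or -25.0 kcal/mol: a gap of 0.2 kcal/mol to the computed -24.8 kcal/mol, inside that rule's margin of 1.1 kcal/mol; the nearer estimate is the class's.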